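The question is which bonds change in the rearrangement `COc1ccc([SiH2:1][CH2:6]/[CH:8]=[CH:9]/C)cc1>>COc1ccc([SiH2:1][C@H:9](C)[CH:8]=[CH2:6])cc1` and how high the barrier of this step is.

The silicon atom Si1 carries two hydrogens and a benzene ring with a methoxy group para to silicon, and its fourth bond goes to C6, a methylene carbon. C6 is joined to C8, and C8 is double-bonded to C9. C9 carries one hydrogen and a methyl group, and the double bond is drawn trans, with C6 and that methyl group on opposite sides. So the reacting carbons form a three-carbon allyl unit: C6 is its unsubstituted end, C8 its centre and C9 its methyl-bearing end.

In the product, silicon sits at the other end of that unit. C9 now carries Si1, its methyl group, its hydrogen and C8. These are four different groups, so C9 is a stereocentre, and the product is drawn with one configuration there. C8 and C6 make up a vinyl group with C6 as its methylene end. Both sides have the same atoms, so the two structures are isomers. The chain of four carbons stays connected in the same sequence, and what changes is the carbon that holds silicon. The aryl group and the two hydrogens on silicon go with Si1 as a unit.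

Each number in a solvent rests on single points at the gas-phase geometries, in electronic energy at B3LYP-D3(BJ)/def2-SVP, and is set against the gas phase; the barrier is counted from the minimum at the reactant end of the path; up to 0.5 kcal/mol counts as about the same. The calculation gives the shift of Si1 from C6 to C9 a barrier of 47.9 kcal/mol in the gas phase. At the reactant end of the path Si1 is bonded to C6, and at the product end it is bonded to C9. In acetonitrile the conductor-like model lowers the barrier by 0.2 kcal/mol and SMD leaves it unchanged to the tenth of a kcal/mol: both count as about the same as in the gas phase. In toluene the conductor-like model lowers the barrier by 0.1 kcal/mol and SMD raises it by 0.3 kcal/mol: both count as about the same as in the gas phase. The methyl group stays on C9 on both sides of the reaction. In the conductor-like model the barrier comes out about the same in acetonitrile and in toluene: 0.1 kcal/mol apart. Charges are IAO charges. The labelled atoms are Si1 and the three allyl carbons C6, C8 and C9: Si1-C9 forms, Si1-C6 breaks, C6-C8 rises to a double bond and C8-C9 drops to a single bond. Signs aside, the labelled atoms bear 0.16 e more charge at the transition state than at the reactant end of the path. Of every 100 steps computed alike whose labelled atoms bear over 0.10 e more charge, signs aside, at the transition state, acetonitrile in the conductor-like model lowers the barrier in 62, leaves it about the same in 21 and raises it in 17: this step is one of the 21 with about the same barrier; in SMD acetonitrile leaves this step's barrier about the same.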